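Start with the groups, as you can read them off the drawing: `N[C:9](=O)[CH2:7][NH:6][CH3:2]>>[NH+:6](=[CH2:2])[CH2-:7].N[CH:9]=O`. On the left you have a single molecule, `[CH3:2][NH:6][CH2:7][C:9](N)=O`, a short open chain with a secondary amine at its centre. What does N6 carry? One hydrogen and two carbon neighbours. One neighbour, C2, is a methyl carbon, and H2 is one of its three hydrogens. The other, C7, is a methylene carbon, and beside it sits C9, the carbon of a primary amide group, with its oxygen and its amino group. A class means here the same pattern of bonds that form, break or change their order, between the same elements; its members are steps of two public data sets, computed anew.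

Now, which bonds change? Two bonds break and one forms. C7-C9 breaks, and the amide group departs from the chain with C9 still holding its oxygen and its amino group. C2-H2 breaks as well. Where does H2 go? To the carbon that has just lost its chain: C9-H2 forms. At the saddle point the reacting atoms form a ring of five atoms: H2, C2, N6, C7 and C9.

What do you have on the right? Two molecules, each with no net charge. One is `N[CH:9]=O`, formamide, where C9 now bears the former H2. The other is `[CH2:2]=[NH+:6][CH2-:7]`, and here C2-N6 rises to a double bond. N6 keeps its hydrogen and bears a formal positive charge. C7, still attached to N6 and still holding two hydrogens, bears a formal negative charge.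

Electronic energies in the gas phase, barriers from the minimum at the reactant end of the path; both levels on geometries from B3LYP-D3(BJ)/def2-SVP. At B3LYP/def2-SVP this step's barrier is 67.9 kcal/mol, at B3LYP-D3(BJ)/def2-SVP 67.4 kcal/mol: a move by -0.5 kcal/mol. Its class, 79 steps computed alike, has a median of -0.2 kcal/mol for that change, with eight of ten from -0.6 kcal/mol to +0.7 kcal/mol: this step lies inside that span. Between B3LYP/def2-SVP and B3LYP-D3(BJ)/def2-SVP the class's median move is small, -0.2 kcal/mol: on a next step of this class computed alike it is the allowance that counts: 0.9 kcal/mol around the barrier at B3LYP/def2-SVP with the median added, as in eight of ten or more of these steps. For this step too the sum came within the allowance: 67.7 kcal/mol, 0.3 kcal/mol from its barrier at B3LYP-D3(BJ)/def2-SVP; without the median added the miss is 0.5 kcal/mol; this step is one of the 79 steps counted.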